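`N[C:5]1=[CH:2][C:9](=O)[CH2:6]1`

Look at the ring atoms and at what each one carries. An amino group sits on C5, a carbonyl oxygen sits on C9, C2 bears one hydrogen and C6 bears two, and this is the step as drawn: `N[C:5]1=[CH:2][C:9](=O)[CH2:6]1>>N[C:5]([CH:2]=[C:9]=O)=[CH2:6]`. Steps of two public data sets, computed anew, with the same pattern of forming, breaking and order-changing bonds between the same elements make up its class.

What is the reactant, then? `N[C:5]1=[CH:2][C:9](=O)[CH2:6]1` is a ketone built on a ring of four carbon atoms, and going round the ring you meet C5, C2, C9 and C6. C5-C2 is the double bond of the ring, with the amino group on one end of it and the hydrogen of C2 on the other. C9 is the carbonyl carbon, joined by single bonds to C2 and to C6. C6 is a methylene carbon, the one saturated atom of the ring, and it links C9 back to C5.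

Which bond is lost in this step? C6-C9 breaks, and that opens the ring. Does any new pair of atoms become bonded? No: the step forms no bond between atoms that were apart in the drawing. What happens to the three ring bonds that remain? C6-C5 rises to a double bond. C5-C2 drops to a single bond. C9-C2 rises to a double bond. The bonds to the nitrogen and to the oxygen stay as drawn.

And what is new in `[CH2:6]=[C:5](N)[CH:2]=[C:9]=O`? It is an open chain with a ketene end, where C9 carries two double bonds, one to C2 and one to its oxygen, and a methylene end at C6, on a C5 that keeps its amino group. At the saddle point, the reacting atoms C5, C2, C9 and C6 form a ring of four atoms.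

Electronic energies in the gas phase, barriers from the minimum at the reactant end of the path; both levels on geometries from B3LYP-D3(BJ)/def2-SVP. This step's barrier is 23.6 kcal/mol at B3LYP/def2-SVP and 23.1 kcal/mol at B3LYP-D3(BJ)/def2-SVP: it moves by -0.5 kcal/mol. Of its class 40 steps are computed alike: for them that move has a median of -0.4 kcal/mol, and eight of ten lie between -0.7 kcal/mol and -0.1 kcal/mol: this step lies inside that span. The barrier at B3LYP/def2-SVP with the class's median added came within 0.3 kcal/mol of the barrier at B3LYP-D3(BJ)/def2-SVP in eight of ten or more of these steps: allow for as much on a next step of the class. This step's own sum, 23.2 kcal/mol, misses its barrier at B3LYP-D3(BJ)/def2-SVP by 0.1 kcal/mol: within the allowance; without the median added the miss is 0.5 kcal/mol; this step is itself among the 40 steps counted.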